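`[Pd+:2]([c:5]1c(NC(c2c(ncc(-c3ccc(cc3)OC(F)(F)F)c2)N)=O)c(C)ccc1)(<-[P:3](C)(C(C)(C)C)C(C)(C)C)<-[OH:1][B-:4]([c:6]1ccc(cc1)F)(O)O`

A: Two aryl rings meet here. One sits on Pd2 through C5; it carries an amide nitrogen on the neighbouring carbon and a methyl group one carbon along. The other sits on B4 through C6, with a fluorine para to B4.

B: Let us see the whole step.

A: `[Pd+:2]([c:5]1c(NC(c2c(ncc(-c3ccc(cc3)OC(F)(F)F)c2)N)=O)c(C)ccc1)(<-[P:3](C)(C(C)(C)C)C(C)(C)C)<-[OH:1][B-:4]([c:6]1ccc(cc1)F)(O)O>>[Pd:2]([c:5]1c(c(ccc1)C)NC(=O)c1cc(-c2ccc(cc2)OC(F)(F)F)cnc1N)([c:6]1ccc(cc1)F)(<-[P:3](C(C)(C)C)(C)C(C)(C)C)<-[OH:1][B:4](O)O`

B: In kind, the step is a transmetalation from boron to palladium.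

A: The amide carbonyl leads on to an aminopyridine ring, and that ring carries a trifluoromethoxyphenyl group. Pd2 also holds P3 and O1, and O1 is one of the three hydroxy groups on B4. P3 belongs to di-tert-butylmethylphosphine.

B: C6 already touches Pd2 at the start, though the drawing shows no bond between the two. C6 leaves B4 for Pd2.

A: Energies and geometries are those of OrbMol v2, which is a neural network potential.

B: A forecaster saw only the drawing and took the cationic square-planar palladium and the electron-rich borate as a well-organised pair, neutral overall, with the ipso carbon already leaning into the open site. It judged that electrons from the carbon-boron bond would flow easily to the electrophilic metal. The main cost, it reasoned, lay in pulling boron out of its tetrahedral geometry while the ipso carbon stayed bridged in a strained ring of palladium, oxygen, boron and carbon. The para fluorine, it thought, would only mildly reduce the nucleophilicity of that carbon, and it settled on a modest barrier. At the transition state it pictured the new bond almost finished, the old one well stretched and boron beginning to flatten. For the product it weighed the lost charge separation, a strong bond from palladium to carbon and planar boron with good oxygen donation against weakly held boric acid and an aryl pulling hard opposite the phosphine, and it called the step clearly downhill.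

A: Gas-phase electronic energy is meant, counted from the starting minimum.

B: The path has a climb of 11.5 kcal/mol to the saddle point and a barrier of 13.6 kcal/mol for the way back.

A: The path started from a single initial conformer.

B: Counted from the start, the final form is 2.1 kcal/mol lower. The guess of 10.0 kcal/mol for the barrier turned out 1.5 kcal/mol too low. The guess of -18.0 kcal/mol for end minus start was 15.9 kcal/mol too low.

A: What do the two reacting bonds do?

B: In the first minimum Pd2-C6 is 2.35 Å, at the transition state 2.19 Å, in the second minimum 2.05 Å. For the forming bond at the transition state the forecast stood at 2.20 Å, 0.01 Å too long. C6-B4 is 1.66 Å in the first minimum and 2.01 Å in the transition structure. On the breaking bond at the transition state the forecaster gave 1.92 Å, which is 0.09 Å too short.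

A: What is the arrangement around the metal?

B: At the transition state C6 stands opposite P3, and O1 opposite C5. The angle C5-Pd2-C6 is 103° in the first minimum, 90° in the transition state and 84° in the second minimum. In the first minimum the angle C5-Pd2-O1 is 172°, at the transition state 170°, in the second minimum 171°.

A: And what happens at boron?

B: At the transition state B4-O1 reads 1.46 Å; it is 1.54 Å in the first minimum and 1.39 Å in the second minimum. The sum of the three oxygen-boron-oxygen angles at B4 moves from 330° through 342° at the saddle point to 360°.

A: The potential stands in for ωB97M-V with def2-TZVPD.

B: And the phosphine's bond to the metal?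

A: In the first minimum Pd2-P3 is 2.28 Å, at the saddle point 2.32 Å, in the second minimum 2.40 Å.

B: The earlier and later steps of the cycle were not computed.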